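`C=C[CH:1]=[C:2]=O.C1CO[CH:4]=[CH:9]C1`

A vinyl group sits on C1 of the ketene `C=C[CH:1]=[C:2]=O`, next to the ketene carbon C2, and a ring oxygen sits on C4 of the cyclic alkene `C1CO[CH:4]=[CH:9]C1`, next to C9. The step as drawn is `C=C[CH:1]=[C:2]=O.C1CO[CH:4]=[CH:9]C1>>C=C[C@@H:1]1[C:2](=O)[C@H:9]2CCCO[C@@H:4]12`. The step drawn here, read from left to right, is a [2+2] cycloaddition of a ketene with an alkene to a cyclobutanone. In the ketene, C1 carries one hydrogen and the vinyl group and is joined by a double bond to C2. C2 bears no hydrogen and carries a second double bond, to the oxygen atom. The cyclic alkene is a six-membered ring of five carbons and one oxygen, and its one double bond is C4-C9. C4 carries one hydrogen and is bonded directly to the ring oxygen. C9 carries one hydrogen and a ring methylene group, and three methylene groups link C9 round to that oxygen. Two bonds form: C1-C4 joins the vinyl-bearing carbon of the ketene to the oxygen-bearing carbon of the alkene, and C2-C9 joins the ketene carbon that holds the oxygen to the other alkene carbon. In the same step C1-C2 drops to a single bond, and C9-C4 drops to a single bond. The product `C=C[C@@H:1]1[C:2](=O)[C@H:9]2CCCO[C@@H:4]12` holds a new four-membered ring of C1, C2, C9 and C4, fused to the six-membered ring through C9-C4. In it C2 is the carbonyl carbon of a ring ketone, C1 bears the vinyl group and one hydrogen, C4 bears the ring oxygen and one hydrogen, and C9 bears a ring methylene group and one hydrogen. The drawing specifies the configuration at C1, C4 and C9. In this class two molecules meet at the saddle point; level, geometries and harmonic frequencies: B3LYP-D3(BJ)/def2-SVP, gas phase; both barriers count from the separated molecules. The energy that vibrations keep at absolute zero, the zero-point energy, differs between starting point and saddle point: that difference is added. This reaction's barrier: 11.6 kcal/mol in electronic energy, 13.3 kcal/mol with zero-point energy; the correction is +1.7 kcal/mol. Over 86 counted reactions of the class: a median of +1.4 kcal/mol, +0.9 kcal/mol to +1.9 kcal/mol for four in five. Adding 1.4 kcal/mol to the electronic barrier of each of these reactions gave the one with zero-point energy to within 0.5 kcal/mol in at least four cases in five: the margin to keep. For this reaction the sum is 13.0 kcal/mol, the computed barrier 13.3 kcal/mol: a gap of 0.3 kcal/mol, inside the margin.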